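`Cl[C:4]#[N+:2][O-:6].c1coc([C:7]#[N:3])n1>>Cl[c:4]1[n:2][o:6][c:7](-c2ncco2)[n:3]1`

`C=C[C:4]#[N+:2][O-:6].c1coc([C:7]#[N:3])n1>>C=C[c:4]1[n:2][o:6][c:7](-c2ncco2)[n:3]1`

Each of the two reactions drawn here, read from left to right, is a 1,3-dipolar cycloaddition of a nitrile oxide to a cyano group.

What stays the same in both reactions is the cyano partner. It is an oxazole ring, five atoms with one ring oxygen and one ring nitrogen, and it carries a cyano group on the carbon between those two ring atoms. C7 is the cyano carbon and N3 the cyano nitrogen. The other molecule in each reaction is a nitrile oxide: C4 is triple-bonded to N2, which carries a formal positive charge, and N2 is bonded to O6, which carries a formal negative charge. In the chloro member and in the vinyl member alike, two bonds form, C4-N3 and O6-C7, and no bond breaks as drawn. C4-N2 and N3-C7, drawn triple in the reactants, are ring bonds in the products. The one group that is changed stands on C4: a chlorine atom in the chloro member, a vinyl group in the vinyl member. It sits directly on a reacting atom, C4, which gains a bond to N3. Each product is a neutral five-membered ring of C4, N2, O6, C7 and N3, with the changed group on C4 and the oxazole ring on C7.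

The numbers compared are barriers at B3LYP-D3(BJ)/def2-SVP in the gas phase; two barriers that lie 1.0 kcal/mol or less apart count as too close to call; no structure is optimised anew for the other kind of energy: geometries and harmonic frequencies are those of B3LYP-D3(BJ)/def2-SVP; for either member a barrier is the height above the separated molecules; 298.15 K and 1 atm, ideal gas, are the conditions of the free energies; the free energy, unlike the electronic energy, counts that two separate molecules give up free motion to reach one saddle point. In electronic energy one finds a barrier of 7.5 kcal/mol for the chloro member and of 9.1 kcal/mol for the vinyl member: the two lie 1.6 kcal/mol apart, and the chloro member has the lower barrier. For the chloro member the barrier in free energy is 20.6 kcal/mol, for the vinyl member it is 21.5 kcal/mol, a gap of 0.9 kcal/mol: too close to call. Going from electronic energy to free energy, the barrier of the chloro member moves by +13.1 kcal/mol, that of the vinyl member by +12.4 kcal/mol; the vinyl member's barrier less the chloro member's makes a gap of +1.6 kcal/mol before the change and of +0.9 kcal/mol after, a move of 0.7 kcal/mol. For the 60 pairs counted in this class, which 45 reactions make up, the sizes of the moves have these medians: 12.4 kcal/mol for a barrier, 0.7 kcal/mol for a gap; for eight of ten gaps the move is 1.2 kcal/mol or less; among the 44 pairs with a called gap in electronic energy the order is the same in free energy for 36, the other way round for none and too close to call for 8; this pair is among those counted. As for a further pair of this class, the gap in free energy is usually found within 1.2 kcal/mol of the gap in electronic energy; a barrier by itself moves by 12.4 kcal/mol in the median, at least twice as far as a gap (0.7 kcal/mol); the 1.2 kcal/mol comes from the spread of the gaps' moves and says nothing of the error of the harmonic treatment. This pair's gap moves by 0.7 kcal/mol, within the allowance of 1.2 kcal/mol; the order of the two is called in electronic energy and too close to call in free energy.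

How often such an estimate holds was counted on some computed cases of the class; for further cases it may hold less often.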